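Student: What happens, bond by bond, in the step `C[C:7](C)(C1CCCC1)[C:1](=[O:5])[N-:9][Br:4]>>C[C:7](C)(C1CCCC1)[N:9]=[C:1]=[O:5].[Br-:4]`?

Tutor: Start at the reactant end of the path, where no bond has started to change yet, with the anion `C[C:7](C)(C1CCCC1)[C:1](=[O:5])[N-:9][Br:4]`. C1 is the carbonyl carbon: it carries a double bond to O5 and single bonds to N9 and C7. N9 bears the formal negative charge and also holds Br4. C7 is a quaternary carbon, and besides C1 it carries two methyl groups and a ring. That ring has five carbons.

The step drawn here, read from left to right, is a Hofmann rearrangement of an N-haloamide anion to an isocyanate and a halide ion.

Now read the other side. In `C[C:7](C)(C1CCCC1)[N:9]=[C:1]=[O:5]` the atoms run in a chain C7, N9, C1, O5, with the ring and both methyl groups still on C7, and Br4 stands apart as the ion `[Br-:4]`. One bond forms and two break. C7-N9 forms. C7-C1 breaks. N9-Br4 breaks. C1-N9 rises to a double bond. So C7 trades its partner C1 for N9, and N9 trades Br4 for C7.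

Two matters stay open, the place of the highest point and the order of these bonds, and each gets its question on the way. The numbers along the path rest on two conventions. Here the level is B3LYP-D3(BJ)/ma-def2-SVP (with p functions on hydrogen) in a conductor-like polarizable continuum model of water, energies are told in electronic energy and a barrier is measured from the minimum at the reactant end of the path, save where something else is named; the geometries were optimised in that medium too. The bond orders are of Wiberg's kind, in the IAO basis and the charges are IAO charges.

Look at the atoms C7, N9 and Br4: the point at 1% of the stretch of the path in which the bonds change has an electronic energy at B3LYP-D3(BJ)/ma-def2-SVP (with p functions on hydrogen) in a conductor-like polarizable continuum model of water of 4.5 kcal/mol above the minimum at the reactant end of the path, with 2.42 Å for C7-N9 (bond order 0.03), 1.62 Å for C7-C1 (0.84), 2.14 Å for N9-Br4 (0.82).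

Where does the transition state lie? The transition state comes at 34% of the stretch of the path in which the bonds change.

How far have the three bonds come there? The three forming and breaking bonds have made 41% of their change in bond order at the transition state, on average: by that measure (under 40% early, over 60% late) it is central; where it lies on the way, in per cent of the stretch, is another measure.

How high is the barrier? The climb comes out as a 12.7 kcal/mol barrier above the minimum at the reactant end of the path, in electronic energy at B3LYP-D3(BJ)/ma-def2-SVP (with p functions on hydrogen) in a conductor-like polarizable continuum model of water. Beside it stands an 18.0 kcal/mol barrier above the minimum at the reactant end of the path, in electronic energy at ωB97M-V/def2-TZVP//B3LYP-D3(BJ)/ma-def2-SVP (with p functions on hydrogen) in a conductor-like polarizable continuum model of water.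

Which is further along at the transition state, C7-N9 or N9-Br4? N9-Br4 is further along than C7-N9 at the transition state. And of C7-N9 and C7-C1? C7-C1 is further along than C7-N9 at the transition state.

Do N9-Br4 and C7-N9 change together, or one after the other? Along the path C7-N9 lags behind N9-Br4. And C7-C1 and C7-N9? Along the path C7-C1 changes before C7-N9. The path runs in one stage.

Now look again at C7-N9, C7-C1 and N9-Br4: the point at 51% of the stretch of the path in which the bonds change has an electronic energy at B3LYP-D3(BJ)/ma-def2-SVP (with p functions on hydrogen) in a conductor-like polarizable continuum model of water of 6.0 kcal/mol above the minimum at the reactant end of the path, with 2.14 Å for C7-N9 (bond order 0.36), 2.05 Å for C7-C1 (0.24), 2.71 Å for N9-Br4 (0.08). The point at 51% of that stretch is not the path's end: its energy stands 54.3 kcal/mol above the minimum at the product end of the path. For the step the calculation gives a reaction energy of -48.3 kcal/mol between the minima at the two ends of the path, in electronic energy at B3LYP-D3(BJ)/ma-def2-SVP (with p functions on hydrogen) in a conductor-like polarizable continuum model of water.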